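The forecaster could see the structures and which bonds change, and it could see no number from the calculation. The step as drawn: `C=CCNc1[nH]nc2n[n:7]n(-c3ccc(OCC)cc3)c(=O)c12.Fc1ccc([CH2:6][Br:4])cc1>>C=CCNc1[nH]nc2n[n+:7]([CH2:6]c3ccc(F)cc3)n(-c3ccc(OCC)cc3)c(=O)c12.[Br-:4]`. As drawn, the step is a substitution of halide by the ring nitrogen of a pyridine-type heteroarene. C6 is the benzylic carbon of the fluorobenzyl bromide, and N7 is a ring nitrogen of the substrate. On the right of the drawing, N7 carries C6 and a positive charge, and Br4 stands alone as bromide. N7-C6 forms and C6-Br4 breaks. Two neutral molecules on the left give a cation and an anion on the right.

The forecaster reasoned that this separation of charge would push the barrier up. The forecaster expected the carbonyl group to drain the ring and make N7 a poor nucleophile. The forecaster also expected a product cation of no special stability. Against that, the benzylic carbon should be a favourable centre and bromide should be a good leaving group. The aromatic ring should help the carbon at the saddle point. For the geometry, the forecaster reasoned that charge would have to separate largely before bromide was released. C6-Br4 should be clearly stretched beyond its normal length at the saddle point. N7-C6 should be fairly advanced there and should stay longer than in the product.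

Behind the structures and energies stands a neural network potential, OrbMol v2. Values are gas-phase electronic energy, counted from the complex of both partners, unless said otherwise.

Now the height of the step. The computation gives a barrier of 36.7 kcal/mol. The blind forecast of 30.0 kcal/mol for the barrier turned out 6.7 kcal/mol too low. A single starting conformer stands behind the barrier.

Next comes the shape of the saddle point. Charges and Wiberg bond orders were computed with GFN2-xTB. The calculated geometry has N7-C6-Br4 at 157° at the saddle point. For the new bond, the saddle point shows an N7-C6 bond order of 0.39 at the saddle. The computed structure has an N7-C6 distance of 1.93 Å at the saddle point, beside N7-C6 measuring 1.51 Å at the path's product end. The blind forecast of 2.02 Å for N7-C6 in the transition structure ended up 0.09 Å too long.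

Over at the leaving group, the calculation yields a C6-Br4 bond order of 0.34. The bond to bromine appears as C6-Br4 at 1.97 Å in the path's first minimum, beside C6-Br4 at 2.74 Å at the saddle point. The forecast of 2.60 Å for C6-Br4 ended up 0.14 Å too short. The potential aims to copy ωB97M-V with def2-TZVPD.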